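The ring of five atoms in which the bonds change can be traced in `C=CC[N+:7](=[CH2:3])[O-:4].C1C[CH:6]=[CH:2]1>>C=CC[N:7]1[CH2:3][C@@H:2]2CC[C@@H:6]2[O:4]1`. It runs from C3 through N7 and O4 of the dipole to C6 and C2 of the alkene, and back to C3. Two bonds form, C3-C2 and O4-C6, and these close the ring. C3-N7 drops to a single bond, and C2-C6 drops to a single bond as well.

What differs between the two reactions? One group, the one on N7. In the allyl member the dipole is `C=CC[N+:7](=[CH2:3])[O-:4]`, and in the phenyl member it is `[CH2:3]=[N+:7]([O-:4])c1ccccc1`; the alkene in both is `[CH:6]1=[CH:2]CC1`. In the phenyl member a ring carbon of the phenyl group is bonded to N7, and in the allyl member the methylene end of the allyl group. N7 takes on no new bond of its own, yet it stands next to C3 and O4, the two dipole atoms that do. Does the change reach the barrier? Does it reach C3-C2, O4-C6 or both? Does it reach the end of the step?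

The barrier comes first. The level is ωB97M-V/def2-TZVP//B3LYP-D3(BJ)/def2-SVP in the gas phase, the energies are given in electronic energy and a barrier is counted from the separated molecules, unless something else is named. In the calculation, going from the phenyl member to the allyl member raises the barrier in electronic energy above the separated molecules at ωB97M-V/def2-TZVP//B3LYP-D3(BJ)/def2-SVP in the gas phase by 2.7 kcal/mol, from 7.5 kcal/mol to 10.2 kcal/mol.

Now the two saddle points, each with the exo shape. In the drawing, C3 carries the double bond to N7. The bond to ask about now is C3-C2, and the question is how long it is. The optimised structures show C3-C2 at 2.20 Å at the transition state of the allyl member and C3-C2 at 2.23 Å at the transition state of the phenyl member.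

O4 carries the formal negative charge in the drawing. What of the other new bond, the one from O4 to C6? Here the calculation finds that O4-C6 at the transition state of the allyl member, 2.18 Å, is shorter than that bond at the transition state of the phenyl member, 2.23 Å.

Lengths leave open how far the bonds have changed, and how evenly. Bond orders are Wiberg bond orders in the IAO basis, at B3LYP-D3(BJ)/def2-SVP. On both counts, the two members are about the same in the mean share of their change in bond order that the two forming bonds have made and the synchronicity, all at the transition state. As for the place of the saddle point along the path, the transition state is early in both members.

Where does the step end? Both products carry the varied group on N7, now a neutral ring nitrogen. For the two ends, the reaction energy in electronic energy between the separate, relaxed molecules of the two sides at ωB97M-V/def2-TZVP//B3LYP-D3(BJ)/def2-SVP in the gas phase for the phenyl member, -47.0 kcal/mol, is lower than that for the allyl member, -44.4 kcal/mol.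

One pair of barriers remains, from the method that supplied the geometries: the barrier in electronic energy above the separated molecules at B3LYP-D3(BJ)/def2-SVP in the gas phase for the allyl member, 5.1 kcal/mol, is higher than that for the phenyl member, 1.9 kcal/mol.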